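`Cl[C:4]1=[CH:7][CH:3]=[CH:8]C1.N#C[C:2]#[CH:9]`

Which groups sit on the reacting atoms? Chlorine sits on C4 and a cyano group sits on C2 in the reaction `Cl[C:4]1=[CH:7][CH:3]=[CH:8]C1.N#C[C:2]#[CH:9]>>N#C[C:2]1=[CH:9][C@:4]2(Cl)C[C@H:8]1[CH:3]=[CH:7]2`. The step drawn here, read from left to right, is a Diels-Alder reaction with an alkyne as the dienophile.

What is each molecule? The diene `Cl[C:4]1=[CH:7][CH:3]=[CH:8]C1` is a five-membered carbon ring. C4-C7 and C3-C8 are its two double bonds, and the single bond C7-C3 joins them. The fifth ring atom is a methylene carbon, bonded to C4 and to C8. The dienophile `[CH:9]#[C:2]C#N` is a terminal alkyne: its triple bond C9-C2 carries one hydrogen on C9 and the cyano group on C2.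

What does each reacting atom bear? The ends of the diene are C4 and C8. C4 bears the chlorine and the methylene carbon; C8 bears one hydrogen and the same methylene carbon. The inner carbons C7 and C3 bear one hydrogen each.

Which bonds change? Two bonds form. C4-C9 joins the chlorine-bearing end of the diene to the hydrogen-bearing carbon of the alkyne, and C8-C2 joins the hydrogen-bearing end of the diene to the cyano-bearing carbon. C4-C7 drops to a single bond, and so does C3-C8. C7-C3 rises to a double bond. C9-C2, a triple bond in the alkyne, is a double bond in the product.

What is new in the product? The product `N#C[C:2]1=[CH:9][C@@:4]2(Cl)[CH:7]=[CH:3][C@@H:8]1C2` is bicyclic. A new six-membered ring runs through C4, C9, C2, C8, C3 and C7, and the methylene carbon bridges C4 and C8 across it. The bridgehead C4 bears the chlorine, and the bridgehead C8 bears a hydrogen.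

The geometries come from B3LYP-D3(BJ)/def2-SVP; the barriers, electronic energies in the gas phase, count from the separated molecules. -0.2 kcal/mol: by so much this step's barrier moves from M06-2X/def2-TZVP, 16.3 kcal/mol, to ωB97M-V/def2-TZVP, 16.1 kcal/mol. Among the 78 steps of its class computed alike the median move is +0.1 kcal/mol; between -0.5 kcal/mol and +0.7 kcal/mol lie eight of ten: this step lies inside that span. A small median move, +0.1 kcal/mol: what counts on a next step of this class computed alike is the allowance, 0.6 kcal/mol around the barrier at M06-2X/def2-TZVP with the median added: it held in eight of ten or more of these steps. For this step too the sum came within the allowance: 16.4 kcal/mol, 0.3 kcal/mol from its barrier at ωB97M-V/def2-TZVP; with nothing added the two barriers lie 0.2 kcal/mol apart; this step is one of the 78 steps counted.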